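The structure `C/[CH:2]=[CH:7]/[CH2:4][O:8]/[CH:3]=[CH:9]/C1CCCC1` is an ether whose oxygen, O8, joins two unsaturated chains. On one side O8 carries the methylene carbon C4, which is bonded to C7 of a double bond between C7 and C2, and C2 bears a methyl group. On the other side O8 is bonded directly to C3 of a double bond between C3 and C9, and C9 bears a cyclopentyl ring. Each of the two double bonds is drawn trans. Read along the chain, the atoms run C2, C7, C4, O8, C3, C9, and the two substituents stand on its two ends. Hydrogen atoms alone sit on C7, C4 and C3.

The change is a Claisen rearrangement, `C/[CH:2]=[CH:7]/[CH2:4][O:8]/[CH:3]=[CH:9]/C1CCCC1>>C[C@@H:2]([CH:7]=[CH2:4])[C@H:9](C1CCCC1)[CH:3]=[O:8]`. C9-C2 forms and O8-C4 breaks. C3-O8 and C4-C7 each rise to a double bond, while C9-C3 and C7-C2 each drop to a single bond. The product is an aldehyde in which C2 and C9 have both become stereocentres.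

Both paths make and break these same bonds, and they go by the shape of the transition state: the six reacting atoms form a ring that is a boat on one path and a chair on the other. The boat path leads to `[CH2:4]=[CH:7][C@H:2](C)[C@@H:9]([CH:3]=[O:8])C1CCCC1` and the chair path to `[CH2:4]=[CH:7][C@@H:2](C)[C@@H:9]([CH:3]=[O:8])C1CCCC1`. These two products differ in configuration at C2 and share it at C9.

The forecaster reasoned that the chair would be the natural shape for this open-chain ether. A chair was expected to place the methyl group on C2 and the cyclopentyl ring on C9 in pseudo-equatorial positions. A boat should eclipse the two ends of the array, and it should push those two groups into close contact. The forecaster thought that the cyclopentyl ring would add to that penalty. The forecaster judged that no ring fusion or cyclic component would favour the boat. The forecaster expected that the chair path would have the lower barrier, and that a clear gap would separate the two paths.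

Unless something else is named, an energy here is an electronic energy at ωB97M-V/def2-TZVP on geometries from B3LYP-D3(BJ)/def2-SVP in the gas phase, and a barrier is counted from the reactant at its lowest located minimum. Concerning the order of the two paths, the blind forecast that the chair path would have the lower barrier holds: the barrier in electronic energy above the reactant at its lowest located minimum at ωB97M-V/def2-TZVP//B3LYP-D3(BJ)/def2-SVP in the gas phase on the chair path, 33.5 kcal/mol, is lower than that on the boat path, 37.9 kcal/mol. The blind forecast of 4.0 kcal/mol for the gap by which the chair path would lie below the other, both barriers taken in electronic energy above the reactant at its lowest located minimum at ωB97M-V/def2-TZVP//B3LYP-D3(BJ)/def2-SVP in the gas phase, came out 0.4 kcal/mol too small, which counts as a hit.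

At the fork, the barrier in electronic energy above the reactant at its lowest located minimum at ωB97M-V/def2-TZVP//B3LYP-D3(BJ)/def2-SVP in the gas phase of the chair path lies 4.4 kcal/mol below that of the boat path. Taking the fork as a whole, the chair path is favoured over the boat path, of the paths computed.

Past the transition states, each path ends at its own aldehyde. The reaction energy in electronic energy between the separate, relaxed molecules of the two sides at ωB97M-V/def2-TZVP//B3LYP-D3(BJ)/def2-SVP in the gas phase on the boat path, -15.2 kcal/mol, and that on the chair path, -14.7 kcal/mol, are about the same.

The discussion now turns to the bonds at the two transition states, and charges are IAO charges and bond orders are Wiberg bond orders in the IAO basis, at B3LYP-D3(BJ)/def2-SVP. Two questions apply to each path: where between reactant and product the transition state stands, and how the bond that forms and the bond that breaks share the change. For the first question, the transition state is central in both paths. Several further quantities can be set side by side here, and the two paths are about the same in the mean share of their change in bond order that the two forming and breaking bonds have made, the charge on C9, the charge on O8, the charge on C4 and the charge on C2, all at the transition state.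

The second question concerns C9-C2 and O8-C4. At the boat transition state, O8-C4 is further along than C9-C2, and at the chair transition state, C9-C2 is less advanced than O8-C4. Expressed as a synchronicity, the synchronicity at the chair transition state, 0.69, is larger than that at the boat transition state, 0.62.

One further pair of barriers comes from the method used for the geometries, and there the barrier in electronic energy above the reactant at its lowest located minimum at B3LYP-D3(BJ)/def2-SVP in the gas phase on the chair path, 27.4 kcal/mol, is lower than that on the boat path, 31.2 kcal/mol.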